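Which bonds change in this step, and how high is its barrier?

Look at what sits on the reacting atoms in the drawing: `[CH:9]#[N+:5][NH-:8].C[C:2](C1CC1)=[CH2:4]>>C[C@:2]1(C2CC2)[CH:9]=[N:5][NH:8][CH2:4]1`.

As drawn, from left to right, this step is a 1,3-dipolar cycloaddition of a nitrile imine to an alkene.

In the nitrile imine, C9 carries one hydrogen and a triple bond to N5. N5 has the formal positive charge, and N8, bonded to it, carries one hydrogen and the formal negative charge. In the alkene, C4 is a methylene end, and C2 bears a methyl group and a cyclopropyl group. The new bond C9-C2 forms at the substituted alkene carbon, and the new bond N8-C4 forms at the methylene end. C2-C4 drops to a single bond, and C9-N5 is a double bond in the product, where both formal charges are gone. The product is a five-membered ring of C2, C9, N5, N8 and C4, and C2 is drawn as a stereocentre.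

One level serves throughout, B3LYP-D3(BJ)/def2-SVP, and the energies are electronic; the structures are the gas-phase ones throughout, and a solvent model is laid on them in single-point calculations; a barrier is counted from the separated molecules.

This step has a barrier of 7.6 kcal/mol in the gas phase and one of 9.0 kcal/mol in a conductor-like polarizable continuum model of toluene: the change of medium shifts the barrier by +1.4 kcal/mol.

Taking the 217 counted steps of the class together, the shifts centre on a median of +1.2 kcal/mol, with eight of ten inside +0.8 kcal/mol to +1.7 kcal/mol; this step is one of the counted; it lies within that span.

Where a further step of this class comes in, add 1.2 kcal/mol to the value in the gas phase, and the result estimates that step's barrier in the conductor-like model of toluene; the margin that goes with the estimate is 0.5 kcal/mol, the farthest that the span runs from its median; the margin speaks of the shift alone and leaves open whether the continuum model is right.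

This step's barrier by the rule is 7.6 kcal/mol plus 1.2 kcal/mol, which is 8.8 kcal/mol; the barrier computed in the conductor-like model of toluene is 9.0 kcal/mol, and that leaves 0.2 kcal/mol, inside the margin; without the 1.2 kcal/mol of the rule the gap is 1.4 kcal/mol.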